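Which bonds have to be made and broken? In `C[C@@H:9]1[CH2:2][C@@H:8]2[CH:4]=[CH:1][C@H:5]1[CH:3]=[CH:11]2>>C[CH:9]=[CH2:2].[cH:8]1[cH:4][cH:1][cH:5][cH:3][cH:11]1` two bonds break, C8-C2 and C5-C9, and no pair of atoms is joined that was unbonded on the left.

As drawn, from left to right, this step is a retro-Diels-Alder loss of an alkene from a bicyclooctadiene to an arene.

What is the molecule on the left? It is a single bicyclic diene, `C[C@@H:9]1[CH2:2][C@H:8]2[CH:11]=[CH:3][C@@H:5]1[CH:1]=[CH:4]2`, with C8 and C5 as its bridgeheads. Three bridges join them: C4 and C1 carry one double bond, C3 and C11 carry the other, and C2 and C9 form the saturated bridge.

What stands on the right? There are two molecules. Propene, `[CH2:2]=[CH:9]C`, holds C2 and C9, and C9-C2 rises to a double bond. Benzene, `[cH:8]1[cH:4][cH:1][cH:5][cH:3][cH:11]1`, is the six-membered ring of C8, C4, C1, C5, C3 and C11. In it, C8-C4, C8-C11, C1-C5 and C5-C3 gain double-bond character, while C4-C1 and C3-C11, drawn double on the left, are now ring bonds of the arene.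

What sits at the reacting atoms? C2 is a methylene end, C9 bears the methyl group and one hydrogen, and C8 and C5 bear one hydrogen each.

A reaction energy here is the product side's energy less the reactant side's, taken between the separate, relaxed molecules of the two sides; in this class one molecule becomes two; geometries, harmonic frequencies and energies are all computed at B3LYP-D3(BJ)/def2-SVP in the gas phase; free energies are for ideal gases at 298.15 K, each species at 1 atm. A correction of -15.9 kcal/mol leads from this step's reaction energy of -6.5 kcal/mol in electronic energy to -22.4 kcal/mol in free energy. By itself the entropy term is -13.4 kcal/mol: each of the two products has translation and rotation of its own, where the one reactant had a single share; the remaining -2.5 kcal/mol of the correction comes from zero-point energy and thermal enthalpy. Over all 8,144 computed steps in which one molecule becomes two, whatever their class, none larger than 24 non-hydrogen atoms, the correction has a median of -15.1 kcal/mol, and four in five lie between -17.1 kcal/mol and -13.3 kcal/mol; without a class to go by, the estimate is the electronic reaction energy less 15.1 kcal/mol, give or take 2.0 kcal/mol. The margin is too narrow for some kinds of splitting, though, which take off about 18 kcal/mol. Within the class, over 149 counted steps, the correction has its median at -16.5 kcal/mol; -17.0 kcal/mol to -15.8 kcal/mol holds four of five; this step lies inside that range. For a further step of the class: take 16.5 kcal/mol off its electronic reaction energy to obtain the one in free energy; margin 0.7 kcal/mol, that range's farthest reach from its median; what the margin covers is the correction's spread, not the error of a reaction energy. This step by the coarser rule: -21.6 kcal/mol, against -22.4 kcal/mol from the calculation, a gap of 0.8 kcal/mol, inside that rule's margin of 2.0 kcal/mol. With the class known, -6.5 kcal/mol less 16.5 kcal/mol comes to -23.0 kcal/mol, which leaves 0.6 kcal/mol to the computed -22.4 kcal/mol, inside the class's margin of 0.7 kcal/mol; on this step the class's rule is the closer of the two.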